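Faced with `Clc1cccc([N:5]=[N+:3]=[N-:4])c1.CO/[CH:1]=[CH:6]/C=O>>CO[C@H:1]1[N:5](c2cccc(Cl)c2)[N:3]=[N:4][C@@H:6]1C=O`, the forecaster thought of one new ring closing.

The step drawn here, read from left to right, is a 1,3-dipolar cycloaddition of an azide to an alkene.

Partner A is `[N-:4]=[N+:3]=[N:5]c1cccc(Cl)c1`, which bears N3, N4 and N5, and partner B is `CO/[CH:1]=[CH:6]/C=O`, which bears C1 and C6. On the drawing, N5 carries the chlorophenyl group, C1 carries the methoxy group and C6 carries the aldehyde group. Two bonds form, N5-C1 and N4-C6, and they close a five-membered ring made of C1, N5, N3, N4 and C6. N5-N3 drops to a single bond, and C1-C6 drops to a single bond.

The forecaster reasoned that the methoxy group would feed electrons into the double bond and that the aldehyde would pull them out. It reasoned that C1 would be poor in electrons and that C6 would be rich in them. The forecaster mistook N4 for the nucleophilic end of partner A and N5 for the electrophilic end, whereas in an azide the substituted nitrogen is the nucleophilic end and the terminal one is the electrophilic end. On that mistaken premise, pairing N4 with C6 and N5 with C1 should make a mediocre electronic match. The forecaster assumed that an aryl azide would be a dipole of low reactivity, and it expected the supposed mismatch to raise the barrier. The forecaster judged that both forming bonds would sit at typical cycloaddition distances. It expected N4-C6 to be the shorter, since the terminal N4 should be the most reactive end of partner A. N5-C1 should be the longer one, with the aryl group on N5 and both oxygen and nitrogen ending up on C1. The forecaster reasoned that a stable ring and a release of energy would put the transition state in a central position on the path.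

Now open the calculation and take the structure one bond at a time. The path runs in one stage, and its saddle point has a single imaginary frequency of 352i cm-1. At that saddle point the aldehyde group is s-cis, its oxygen on the same side of its bond to C6 as the double bond C1-C6.

The first new bond to measure is N5-C1 at 2.08 Å at the transition state. For this distance, the forecast of 2.35 Å for N5-C1 came out 0.27 Å too long. Across the ring stands N4-C6 at 2.14 Å. The forecast of 2.15 Å for N4-C6 came out 0.01 Å too long, which counts as a hit. But the guess that N4-C6 would be the shorter of the two forming bonds does not hold. Once the ring has closed, the structure has N5-C1 at 1.46 Å at the product end of the path and N4-C6 at 1.48 Å.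

How far have the bonds come at the saddle point? The bond orders are of Wiberg's kind, in the IAO basis and the charges are IAO charges, at B3LYP-D3(BJ)/def2-SVP. The two new links stand as N5-C1 with a bond order of 0.34 at the transition state and N4-C6 with a bond order of 0.37. Inside the partners stand N5-N3 with a bond order of 1.38, N4-N3 with a bond order of 2.05 and C1-C6 with a bond order of 1.33. N5-C1 has made 36% of its change in bond order, and N4-C6 has made 38% of its change in bond order. On average the two forming bonds stand at 37% of their change in bond order. As to where the transition state stands on the path, the blind forecast that the transition state would be central does not hold: this is an early transition state. Some charge has moved between the molecules by this point: partner A has taken up 0.09 e of charge at the transition state, and partner B has given up 0.09 e of charge at the transition state.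

That leaves the energy, the figure a chemist planning this step looks for. Unless something else is named, barriers are counted from the complex of the two partners and given in enthalpy, in the gas phase, at ωB97X-D/def2-TZVP//B3LYP-D3(BJ)/def2-SVP. From end to end, the step has a -14.4 kcal/mol reaction energy between the minima at the two ends of the path, in enthalpy at ωB97X-D/def2-TZVP//B3LYP-D3(BJ)/def2-SVP in the gas phase. Getting the molecules into shape asks for 24.5 kcal/mol of electronic energy to distort partner A into its transition-state shape at B3LYP-D3(BJ)/def2-SVP in the gas phase. The second molecule asks for 9.7 kcal/mol of electronic energy to distort partner B into its transition-state shape at B3LYP-D3(BJ)/def2-SVP in the gas phase. Set against these stands an electronic interaction energy of -20.9 kcal/mol between the two distorted partners at the transition state at B3LYP-D3(BJ)/def2-SVP in the gas phase. The 24.5 kcal/mol of electronic energy to distort partner A, the 9.7 kcal/mol of electronic energy to distort partner B and the electronic interaction energy of -20.9 kcal/mol between them add up to the barrier of 13.3 kcal/mol in electronic energy above the separated molecules at B3LYP-D3(BJ)/def2-SVP in the gas phase. The climb from the complex comes out as a barrier that comes to 26.7 kcal/mol above the complex of the two partners, in enthalpy at ωB97X-D/def2-TZVP//B3LYP-D3(BJ)/def2-SVP in the gas phase. The blind forecast of 20.0 kcal/mol for the barrier in enthalpy above the complex of the two partners at ωB97X-D/def2-TZVP//B3LYP-D3(BJ)/def2-SVP in the gas phase came out 6.7 kcal/mol too low.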